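How high is the barrier of `CC(C)[C:7](C)=[C:3]=O.CO[C:9](C)=[C:5]=O>>CO[C@:9]1(C)[C:3](=O)[C@:7](C)(C(C)C)[C:5]1=O`, and how far does that number depend on the calculation?

The bonds to be made are C7-C5 and C3-C9. As drawn, from left to right, this step is a [2+2] cycloaddition of two ketenes to a cyclobutane-1,3-dione.

Let us read the two partners carefully. Each is drawn as a carbon-carbon double bond running straight into a carbon-oxygen double bond. In `C[C:7](=[C:3]=O)C(C)C` that chain runs from C7 through C3 to the oxygen. C7 carries a methyl group and an isopropyl group, and C3 carries nothing beyond C7 and its oxygen. In `CO[C:9](C)=[C:5]=O` the chain runs from C9 through C5 to the oxygen. C9 carries a methyl group and a methoxy group, and C5 carries nothing beyond C9 and its oxygen. None of these four reacting carbons bears a hydrogen.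

Now pair the atoms. Two bonds form, and each joins the substituted end of one molecule to the carbonyl carbon of the other: C7 bonds to C5, and C9 bonds to C3. C7-C3 drops to a single bond, and C9-C5 drops to a single bond. Every atom of both partners stays in the product, and the oxygens on C3 and C5 remain as drawn, doubly bonded.

The product `CO[C@:9]1(C)[C:3](=O)[C@:7](C)(C(C)C)[C:5]1=O` has a four-membered carbon ring. Going around it, the atoms stand in the order C9, C3, C7, C5. C7 and C9 are each now bonded to both C3 and C5, and each is drawn with a defined configuration. C3 and C5 are ketone carbons, with no bond between them.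

Gas phase, electronic energies, barriers from the separated molecules; the geometries come from B3LYP-D3(BJ)/def2-SVP. This step's barrier is 14.9 kcal/mol at B3LYP/def2-SVP and 5.7 kcal/mol at B3LYP-D3(BJ)/def2-SVP: it moves by -9.2 kcal/mol. Among the 99 steps of its class computed alike the median move is -6.1 kcal/mol; between -8.0 kcal/mol and -4.8 kcal/mol lie eight of ten: this step lies under the lower end of that span. Add the class's median to a barrier at B3LYP/def2-SVP: in eight of ten or more of these steps the sum lay within 1.9 kcal/mol of the barrier at B3LYP-D3(BJ)/def2-SVP; on a next step of the class allow for as much. Held against this step: the sum, 8.8 kcal/mol, lies 3.1 kcal/mol from the barrier at B3LYP-D3(BJ)/def2-SVP, 5.7 kcal/mol: outside the allowance.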